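A: Take the step as drawn: `[n:4]1[n:3][c:8]([n:7][n:9][c:6]1-c1ccc(cc1)C(=O)NCCO/C=C/[C@H](C(=O)O)N)C.C1[CH:2]=[CH:1]C1>>C([C@@H](/C=C/OCCNC(=O)c1ccc(cc1)[C@@:6]12[N:9]=[N:7][C@:8]([N:3]=[N:4]1)(C)[C@H:2]1[C@@H:1]2CC1)N)(=O)O`. In the substrate, C8 carries a methyl group and C6 carries an aryl ring with a para amide. Each of these two carbons sits between two ring nitrogens. The alkene carbons C1 and C2 of the cyclobutene carry hydrogen and lie in a four-membered ring.

B: Which bonds have to change?

A: C6-C1 and C8-C2 form as new bonds. C1-C2 falls to a single bond, and N3-N4 and N9-N7 rise to double bonds. The drawing shows a cycloaddition of an alkene to a tetrazine, as far as the bicycle that still holds nitrogen.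

B: What would one expect from the structures?

A: The forecaster was shown the drawings, the changing bonds, the method and what was asked, and no number. The forecaster reasoned that the ring nitrogens strongly lower the acceptor orbital of the substrate. It expected the small ring of the cyclobutene to raise the donor orbital and to ease the bending of C1 and C2. The forecaster judged that these effects should bring the barrier down.

B: And the geometry of the transition state?

A: The forecaster pictured an early transition state with both forming bonds long. The forecaster reasoned that the methyl-bearing C8 could be approached more closely and that the aryl ring on C6 must bend out of plane. It expected C8-C2 to be the shorter of the two and C6-C1 the longer.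

B: Now the optimised structure. What does it have?

A: It has 2.17 Å for C6-C1 and 2.12 Å for C8-C2 at the saddle. The forecast of 2.26 Å for C6-C1 ended up 0.09 Å too long. The forecast of 2.21 Å for C8-C2 came out 0.09 Å too long.

B: One convention before going on: GFN2-xTB provided the Wiberg bond orders and the charges. What do the forming bonds show?

A: Here the computation shows C6-C1 with a bond order of 0.28 at the transition state and C8-C2 with a bond order of 0.31. In the cyclobutene ring there is C1-C2 with a bond order of 1.52, and in the substrate ring there are N3-N4 with a bond order of 1.55 and N9-N7 with a bond order of 1.54.

B: What is the barrier?

A: Structures and energies are those of OrbMol v2 (a neural network potential). The potential was fitted to ωB97M-V with def2-TZVPD. Energies and geometries both carry a correction from a small network trained on related steps at the potential's target DFT level. Barriers are counted from the isolated molecules, as gas-phase electronic energy. The calculation arrives at an 8.7 kcal/mol barrier. The blind forecast of 10.5 kcal/mol for the barrier ended up 1.8 kcal/mol too high. The barrier rests on one initial conformer.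

B: And the product side?

A: The bicycle comes out with an energy of reaction of -29.4 kcal/mol, between the isolated, relaxed molecules of the two sides.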